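What could the forecaster see? It could see the two structures, the bonds that change, the level, the medium and what was asked. It could see no number of the calculation.

The structures come first. Partner A is `O=[C:6]=[CH:3]Br`, which bears C3 and C6, and partner B is `CC(C)OC[CH:1]=[O:7]`, which bears C1 and O7. C3 and C6 are the two adjacent carbons of partner A, and C3 carries the bromine. C1 is the carbonyl carbon of partner B, O7 is its oxygen, and an isopropoxymethyl chain stands on C1. The new bonds are C3-C1 and C6-O7. The product is drawn with a four-membered ring that holds one oxygen.

Which new bond should lead? The forecaster reasoned that C6 is the electrophilic centre of partner A because the carbonyl and the alkene both pull electron density from it. It reasoned that the bromine on C3 makes partner A still more electron poor. The forecaster judged O7 to be the nucleophilic end of partner B. The forecaster expected C6-O7 to lead and C3-C1 to close the ring behind it. At the transition state C6-O7 would be short, and C3-C1 would still be long.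

How high should the climb be? The forecaster thought the oxygen of partner B a weak nucleophile. It reasoned that bringing two partners together costs entropy, which counts in the free energy. Against that, the forecaster argued that the bromine lowers the acceptor orbital of partner A and, mistakenly, that the alkoxy chain lends a little donation to the carbonyl, when in fact the ether oxygen lies beyond a saturated carbon and withdraws inductively. The forecaster concluded with a figure of its own for the barrier above the encounter complex.

Where on the path should the saddle point lie? The forecaster reasoned that a developed C6-O7 bond and a lagging C3-C1 bond would put the structure between reactant and product. It concluded that the transition state would be central.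

What does the calculation locate? The path runs in one stage, through a saddle point with a single imaginary frequency of 299i cm-1.

How long are the two new contacts there? The optimised structure has C3-C1 measuring 2.52 Å at the transition state. The forecast of 2.25 Å for C3-C1 came out 0.27 Å too short. For the other new bond the geometry shows C6-O7 measuring 1.57 Å. The forecast of 1.85 Å for C6-O7 came out 0.28 Å too long. The product end of the path then has C3-C1 measuring 1.55 Å at the product end of the path and C6-O7 measuring 1.36 Å.

The electrons come next. Bond orders are Wiberg bond orders in the IAO basis and charges are IAO charges, at B3LYP-D3(BJ)/def2-SVP. How far have the bonds come at the saddle point? The two new bonds show a bond order of 0.28 for C3-C1 at the transition state and a bond order of 0.64 for C6-O7. The bonds already present in the partners carry a bond order of 1.32 for C3-C6 and a bond order of 1.37 for C1-O7. C3-C1 stands at 29% of its change in bond order, and C6-O7 stands at 61% of its change in bond order. The two forming bonds have made 45% of their change in bond order on average. The blind forecast that the transition state would be central holds: this is a central transition state. The structure carries a synchronicity of 0.65 at the transition state, and along the path C3-C1 lags behind C6-O7.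

Which way has charge moved at the saddle point? Partner A has taken up 0.18 e of charge at the transition state, and partner B has given up 0.18 e of charge at the transition state. The frontier orbitals come next. The gap from the HOMO of partner A to the LUMO of partner B at B3LYP-D3(BJ)/def2-SVP, 5.6 eV, is larger than the gap from the HOMO of partner B to the LUMO of partner A at B3LYP-D3(BJ)/def2-SVP, 4.5 eV.

What does the step cost in energy? What follows is free energy (harmonic, 1 M) at ωB97M-V/def2-TZVP on geometries from B3LYP-D3(BJ)/def2-SVP in the gas phase wherever nothing else is named, with each barrier counted from the complex of the two partners. The shapes of the two partners are the opening item. The electronic distortion energy of partner B at B3LYP-D3(BJ)/def2-SVP in the gas phase, 8.5 kcal/mol, is smaller than that of partner A, 33.0 kcal/mol.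

What does the whole step give from end to end? The calculation arrives at a reaction energy in free energy (harmonic, 1 M) between the minima at the two ends of the path at ωB97M-V/def2-TZVP//B3LYP-D3(BJ)/def2-SVP in the gas phase that comes to -22.9 kcal/mol.

How high is the saddle point itself? With the saddle point and the minima on both sides kept as optimised at B3LYP-D3(BJ)/def2-SVP, the barrier in free energy (harmonic, 1 M) above the complex of the two partners in the gas phase comes to 27.7 kcal/mol at B3LYP-D3(BJ)/def2-SVP, 28.6 kcal/mol at B3LYP/6-31G(d), 29.4 kcal/mol at M06-2X/6-31G(d), 24.6 kcal/mol at PBE0-D3(BJ)/def2-SVP and 31.1 kcal/mol at ωB97M-V/def2-TZVP. The blind forecast of 31.0 kcal/mol for the barrier in free energy (harmonic, 1 M) above the complex of the two partners at ωB97M-V/def2-TZVP//B3LYP-D3(BJ)/def2-SVP in the gas phase came out 0.1 kcal/mol too low, which counts as a hit.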